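Let us put on the board what the forecaster could see, and what not. It had the two drawn structures, the list of bonds that change, and the method; it had no number from the calculation. The reactant is `[H]/[N:3]=[C:6](\[C:4](N)=O)[CH:1]=[C:9](N)N` and the product is `N[C:4](=O)[C:9](N)(N)[CH:1]=[C:6]=[NH:3]`. Reading the drawing, the carboxamide carbon C4 sits on the imine carbon C6, next comes the methine carbon C1, and then C9 with its two amino groups. In the product C4 sits on C9, and C1, C6 and N3 make a cumulated chain. So the C4-C9 bond forms and the C4-C6 bond breaks, and the whole amide group moves from one end of a three-carbon unit to the other end.

What did the forecaster make of that? The forecaster pictured a bridged arrangement in which C4 would be partly bonded to both termini at once. It reasoned that the two amino groups should push charge toward C1 and N3, and it mistakenly took this to mean that C9 could act as the attacking end toward the carbonyl carbon; in fact that push makes C1 and N3 the nucleophilic sites, not C9. The forecaster thought the reactant a conjugated array throughout, and it expected the product to give that delocalisation up. From the structures one would therefore expect the product to lie above the reactant, and the forecaster concluded that the transition state should be late. On the same grounds it expected the forming bond to be the shorter of the two at the saddle point. For the barrier, the forecaster argued that a migrating carbon bridging two atoms while the conjugation is interrupted should be costly, and it thought that the amino groups would ease this without making the step easy.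

Now we walk through what the calculation has. We begin with geometry, and with the bond that is made. The optimised saddle point shows C4-C9 measuring 2.45 Å at the transition state, against C4-C9 measuring 1.56 Å at the product end of the path. For this distance, the blind forecast of 2.05 Å for C4-C9 at the transition state was 0.40 Å too short. Next the bond that is given up: the starting minimum has C4-C6 measuring 1.53 Å at the reactant end of the path, and the saddle point has C4-C6 measuring 2.45 Å at the transition state. The forecast of 2.15 Å for C4-C6 was 0.30 Å too short. Four of the five labelled atoms, C4, C6, C1 and C9, form the ring at this point, and N3 stands outside it. The vibration that carries the molecule across has a single imaginary frequency of 337i cm-1.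

How high does this sit? A word on conventions: unless something else is named, an energy here is an electronic energy at ωB97M-V/def2-TZVP on geometries from B3LYP-D3(BJ)/def2-SVP in the gas phase, and a barrier is counted from the minimum at the reactant end of the path. The climb from `[H]/N=C(/C=C(N)N)C(N)=O` comes out as a barrier of 71.5 kcal/mol in electronic energy above the minimum at the reactant end of the path at ωB97M-V/def2-TZVP//B3LYP-D3(BJ)/def2-SVP in the gas phase. Set against that number, the blind forecast of 45.0 kcal/mol for the barrier in electronic energy above the minimum at the reactant end of the path at ωB97M-V/def2-TZVP//B3LYP-D3(BJ)/def2-SVP in the gas phase was 26.5 kcal/mol too low. The other side of the hill ends with a reaction energy in electronic energy between the minima at the two ends of the path at ωB97M-V/def2-TZVP//B3LYP-D3(BJ)/def2-SVP in the gas phase that comes to 22.0 kcal/mol.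

The remaining question is where on the way from reactant to product the saddle point stands, and for that we look at how the electrons are shared. Here bond orders are Wiberg bond orders in the IAO basis and charges are IAO charges, at B3LYP-D3(BJ)/def2-SVP. The migrating carbon keeps a C4-C6 bond order of 0.22 at the transition state and has a C4-C9 bond order of 0.18. Put as progress, C4-C6 has made 76% of its change in bond order, while C4-C9 has made 21% of its change in bond order. The skeleton underneath shows a C6-C1 bond order of 1.66 and a C9-C1 bond order of 1.04, and the bond outside the ring shows a C6-N3 bond order of 1.91. We can also follow the charge on the migrating carbon itself, which goes from a charge of 0.41 e on C4 at the reactant end of the path to a charge of 0.12 e on C4 at the transition state. Then the two bonds to C4 as a pair: on average the two forming and breaking bonds stand at 49% of their change in bond order. As to the place of the saddle point, the blind forecast that the transition state would be late does not hold: the transition state is central.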